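How far apart are the barriers of this step at two levels of theory, and what should I allow for on the next step of its kind?

Start with the groups on the reacting atoms of `C[N:7](C)[CH:3](C)[NH:1][C:4](=O)O>>[H]/[N:1]=[CH:3]\C.C[N:7](C)[C:4](=O)O`: C3 carries a methyl group and a hydrogen and is bonded to two nitrogens, N1 with its hydrogen and N7 with its two methyl groups. C4, bonded to N1, carries a carbonyl oxygen and a hydroxyl group. Sorted by what happens to the bonds, this step stands with steps that start from one molecule, from a public data set, recomputed alike, in which likewise a carbon-nitrogen bond forms, two carbon-nitrogen bonds break and a carbon-nitrogen single bond becomes a double bond. In the steps of one class the same bonds change and the same ones share an atom; the members have at most 10 non-hydrogen atoms.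

The reactant is a single open-chain molecule, a carbamic acid on N1, and four of its atoms take part in the change: N1, C3, N7 and C4. N7 changes partner in this step: C3-N7 breaks and N7-C4 forms. N1-C4 breaks as well, and C3-N1 rises to a double bond. At the saddle point these reacting atoms form a ring of four atoms. One molecule gives two. The first is the imine `[H]/[N:1]=[CH:3]\C`, where N1 now bears only C3 and its hydrogen. The second is the carbamic acid `C[N:7](C)[C:4](=O)O`, where C4 now bears the dimethylamino nitrogen N7.

Gas phase, electronic energies, barriers from the minimum at the reactant end of the path; the geometries come from B3LYP-D3(BJ)/def2-SVP. The barrier of this step: 59.8 kcal/mol at B3LYP-D3(BJ)/def2-SVP; 60.3 kcal/mol at ωB97M-V/def2-TZVP; the move, +0.5 kcal/mol. Among the 162 steps of its class computed alike the median move is +0.1 kcal/mol; between -2.4 kcal/mol and +4.5 kcal/mol lie eight of ten: this step lies inside that span. A small median move, +0.1 kcal/mol: the allowance is what to mind; for a next step of this class computed alike, add the class's median to its barrier at B3LYP-D3(BJ)/def2-SVP and allow 4.4 kcal/mol either way for the barrier at ωB97M-V/def2-TZVP: the sum lay that near in eight of ten or more of the steps counted. If nothing is added, this step's barrier at B3LYP-D3(BJ)/def2-SVP is 0.5 kcal/mol off the one at ωB97M-V/def2-TZVP; once the median is added the distance is 0.4 kcal/mol (the sum: 59.9 kcal/mol): within the allowance. The 162 steps counted include this step.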